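`C[C@@H:4]1[O:7][CH:3]=[C:6]1c1ccoc1`

O7-C4 breaks, O7-C3 rises to a double bond, C6-C4 rises to a double bond, and C3-C6 drops to a single bond. That makes four bonds on my list, with one outright break among them and nothing forming from scratch.

The reactant is `C[C@@H]1OC=C1c1ccoc1`, or with labels `C[C@@H:4]1[O:7][CH:3]=[C:6]1c1ccoc1`. Going round its four-membered ring, the atoms are C4, O7, C3 and C6, then back to C4. The ring holds one oxygen and three carbons, and its one drawn double bond lies between C3 and C6. Now the substituents, atom by atom. C4 is the saturated ring carbon and the stereocentre, carrying a methyl group and one hydrogen. O7 has only its two ring neighbours. C3 carries one hydrogen. C6 carries the furan ring, attached through a furan carbon that sits one atom away from the furan oxygen. The furan's own bonds are drawn the same on both sides of the reaction, and none of its atoms has a label here.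

The product is `C/C=C(\C=O)c1ccoc1`, or with labels `C/[CH:4]=[C:6](/c1ccoc1)[CH:3]=[O:7]`. Both sides hold the same atoms, so this is an isomerisation of a single molecule with a single partner-free step. The only ring left in the product is the furan. O7 is now the aldehyde oxygen, and C3, still bearing its hydrogen, is the aldehyde carbon attached to C6. C6 still carries the furan and is one end of an alkene. C4 is the other end, still bearing the methyl group and its hydrogen. C4 is now an alkene carbon, so the stereocentre of the reactant is gone. As drawn, the methyl group on C4 and the aldehyde carbon C3 on C6 are cis across that alkene, which places the methyl group and the furan trans.

For this reaction's class there is a card, counted over 30 reactions that we computed ourselves; as drawn, each is a four-electron ring opening of a 2H-oxete, and each has a path that joins its two ends; all of them have an aryl or hetaryl group as their varied group. Energies are electronic energies at ωB97M-V/def2-TZVP//B3LYP-D3(BJ)/def2-SVP in the gas phase; a barrier counts from the minimum at the reactant end of the path. Eight of ten barriers of the card lie between 26.4 kcal/mol and 31.3 kcal/mol; the median is 29.4 kcal/mol. Tried on its own members, each left out in turn, the median of the others misses the calculated barrier by 1.8 kcal/mol on the mean; 53% of these estimates lie within two kcal/mol. For this reaction the estimate, the median of the other members, is 29.3 kcal/mol. Calculated, the barrier is 32.0 kcal/mol. This barrier lies over the upper end of the span in which eight of ten of the card's barriers lie. The estimate missed by 2.7 kcal/mol, too low; that is larger than the card's mean error of 1.8 kcal/mol. At the saddle point, for O7-C4 the card's middle eight tenths run from 2.04 Å to 2.08 Å, the card's estimate is 2.06 Å, the calculated length 2.04 Å. As judged by how far its bonds have changed, the saddle point is central.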